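What does the radical centre in this molecule do, and how high does the barrier lie?

Take the drawing step by step: `[c:4]1nncnc1N(C(=O)CCc1c(Cl)c(O)cc(c1C(=O)OC)O)C[CH:2]=[CH2:6]>>c1(cc(c(C(OC)=O)c(CCC(N2C[C@@H:2]([c:4]3c2ncnn3)[CH2:6])=O)c1Cl)O)O`. In the reactant, C4 carries the unpaired electron. It is bonded to a ring nitrogen and to the ring carbon that bears the amide nitrogen. That ring has six atoms, three of them nitrogen. The amide nitrogen also bears the allyl group, in which C2 is the inner alkene carbon and C6 is the methylene end. The ester and chlorine sit on the distant benzene ring.

The step is an attack of an aryl radical on an allyl group that makes a five-membered ring. C2-C4 forms, C6-C2 falls to a single bond, and the product carries the unpaired electron on C6.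

From these structures the forecaster reasoned that an aryl radical with its electron in an in-plane orbital would be very reactive. The forecaster argued that the ring nitrogens should make it more electrophilic and lower the barrier slightly. The short tether would hinder an ideal approach to the alkene, and the allyl group should pay a little torsional energy to rotate. The forecaster reasoned that the transition state would be early, so the forming bond should be long. The tight ring should keep that bond from stretching much further.

How long is the forming bond at the transition state? The optimised structure shows a C2-C4 distance of 2.27 Å in the transition structure. The forecast of 2.33 Å for C2-C4 ended up 0.06 Å too long. The closed ring carries C2-C4 at 1.52 Å at the product end of the path. The alkene bond shows C6-C2 measuring 1.33 Å at the reactant end, C6-C2 measuring 1.35 Å at the saddle point and C6-C2 measuring 1.48 Å at the path's product end.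

Now the energy. The source of the coordinates and energies is OrbMol v2, a neural network potential. The measure is gas-phase electronic energy, from the minimum on the reactant side. The calculation returns a barrier that comes to 1.4 kcal/mol. The blind forecast of 5.5 kcal/mol for the barrier came out 4.1 kcal/mol too high. For the overall balance of the step, there is a reaction energy of -34.4 kcal/mol from start to end of the path. The barrier comes from a single starting conformer. The potential was built to copy ωB97M-V with def2-TZVPD.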